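One atom changes. The alkyne `C#CSC` carries a methylthio group and the alkyne `C#COC` carries a methoxy group: sulfur in one, oxygen in the other, and the rest is identical. Both meet `CC(C)C#[N+][O-]`. I write out the methylthio reaction with its labels: `CC(C)[C:2]#[N+:7][O-:8].CS[C:1]#[CH:9]>>CS[c:1]1[o:8][n:7][c:2](C(C)C)[cH:9]1`. The methoxy reaction is drawn the same way: `CC(C)[C:2]#[N+:7][O-:8].CO[C:1]#[CH:9]>>CO[c:1]1[o:8][n:7][c:2](C(C)C)[cH:9]1`.

Now I read the atoms. C9 is the bare end of the triple bond, with its hydrogen. C1 is the other end and carries the group. C2 bears the isopropyl group and is tied to N7, and N7 to O8. Two bonds form: C2-C9 and O8-C1. A ring of five atoms closes, with the group still on C1. The change sits right on an atom that gains a bond, and C9, the atom that gains the other bond, is its direct neighbour.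

I need three answers. What does the swap do to the barrier? What charges sit at the two ends of the triple bond? Where does each reaction end?

The barrier comes first. What follows is electronic energy at ωB97M-V/def2-TZVP on geometries from B3LYP-D3(BJ)/def2-SVP in the gas phase, with each barrier counted from the separated molecules, wherever nothing else is named. In the calculation, from the methoxy member to the methylthio member the barrier in electronic energy above the separated molecules at ωB97M-V/def2-TZVP//B3LYP-D3(BJ)/def2-SVP in the gas phase goes up by 1.6 kcal/mol, from 13.2 kcal/mol to 14.8 kcal/mol.

Next I open up the two transition states. The charges are IAO charges and the bond orders are of Wiberg's kind, in the IAO basis, at B3LYP-D3(BJ)/def2-SVP. Where on the path do they stand? The transition state is early in both members. How far have the forming bonds come, and what does C2 carry? The two members are about the same in the mean share of their change in bond order that the two forming bonds have made and the charge on C2, all at the transition state. I commit to that and move to the atoms around the change.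

I take O8-C1 now, the bond that forms on the carbon with the group. What charge sits on C1? The charge on C1 at the transition state of the methoxy member, 0.19 e, is more positive than that at the transition state of the methylthio member, -0.20 e. Across the gap, O8 shows -0.37 e on O8 at the transition state of the methylthio member and -0.39 e on O8 at the transition state of the methoxy member.

How evenly do C2-C9 and O8-C1 change? The synchronicity at the transition state of the methylthio member, 0.63, is smaller than that at the transition state of the methoxy member, 0.69. I note that and go to the end of the path. Computed for the finished ring, the reaction energy in electronic energy between the separate, relaxed molecules of the two sides at ωB97M-V/def2-TZVP//B3LYP-D3(BJ)/def2-SVP in the gas phase for the methylthio member, -84.2 kcal/mol, is higher than that for the methoxy member, -94.6 kcal/mol. I also check the barriers at the level of the geometries. The barrier in electronic energy above the separated molecules at B3LYP-D3(BJ)/def2-SVP in the gas phase for the methoxy member, 7.8 kcal/mol, and that for the methylthio member, 7.9 kcal/mol, are about the same.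

Back to the remaining bond, C2-C9. C9 sits next to the changed carbon. What charge does it carry? The charge on C9 at the transition state of the methylthio member, -0.25 e, is more positive than that at the transition state of the methoxy member, -0.33 e. Does the charge on C9 go along with the barrier here? In this pair the lower barrier in electronic energy above the separated molecules at ωB97M-V/def2-TZVP//B3LYP-D3(BJ)/def2-SVP in the gas phase goes with the more negative charge on C9 at the transition state.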